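Look at this step: `N#CC[N:1]=[N+:5]=[N-:4].c1cncc(C[C:7]#[CH:8])c1>>N#CC[n:1]1[n:5][n:4][c:7](Cc2cccnc2)[cH:8]1`. The forecaster thought at once that neither molecule would be strongly activated. As drawn, from left to right, this step is a 1,3-dipolar cycloaddition of an azide to an alkyne. Partner A is `N#CC[N:1]=[N+:5]=[N-:4]`, which bears N1, N4 and N5, and partner B is `[CH:8]#[C:7]Cc1cccnc1`, which bears C7 and C8.

Read the drawing with me before we go on. In partner A, N1 carries the cyanomethyl group, N5 stands in the middle of the chain and N4 is its open end. In partner B, C8 is the terminal carbon with its hydrogen, and C7 carries the methylene that leads to the pyridine ring. Two bonds form, N1-C8 and N4-C7. The product holds a new five-membered ring.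

What would you say about the barrier from the structures alone? The forecaster reasoned that the cyano group would lower the occupied orbitals of the azide. It reasoned that the pyridylmethyl group should perturb the alkyne only weakly through its methylene. The forecaster argued that the cyano group might shave a little off the barrier. The forecaster guessed one figure for the barrier from these thoughts.

And the two forming bonds? The forecaster reasoned that C8 should bond readily because its orbital coefficient should be larger and N1 should be the more nucleophilic end of the azide. It expected N1-C8 to be the shorter of the two forming bonds, though the pair should stay close. The forecaster concluded from the length of those bonds and the height of the barrier that the transition state would be central.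

Now to the calculation, and to the saddle point itself. The optimised structure has a single imaginary frequency of 390i cm-1. In that motion, N1-C8 makes up 39% of the stretching of the two forming bonds in the imaginary mode, and N4-C7 makes up 61% of the stretching of the two forming bonds in the imaginary mode.

What about the distances? Take the end at N1 and you find an N1-C8 distance of 2.21 Å at the transition state. The forecast of 2.15 Å for N1-C8 proved 0.06 Å too short, which counts as a hit. At the other end of the azide stands an N4-C7 distance of 2.18 Å. For this bond, the forecast of 2.28 Å for N4-C7 proved 0.10 Å too long, which counts as a hit. Where do the two bonds end up? The finished ring has an N1-C8 distance of 1.36 Å at the product end of the path and an N4-C7 distance of 1.37 Å.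

Next you need a measure for the bonds. Note that the bond orders are of Wiberg's kind, in the IAO basis and the charges are IAO charges, at B3LYP-D3(BJ)/def2-SVP. How far have the bonds come at the saddle point? The structure shows a bond order of 0.27 for N1-C8 at the transition state and a bond order of 0.29 for N4-C7. Alongside them stand a bond order of 2.14 for N5-N4 and a bond order of 2.54 for C8-C7. The two forming bonds have made 22% of their change in bond order on average. At the transition state, N4-C7 and N1-C8 are about equally far along. So where on the path does this saddle point stand? The blind forecast that the transition state would be central does not hold: the transition state is early. Along the path the bonds change in one stage.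

What do the orbitals of the two partners look like? The calculation places the HOMO of partner B at -7.0 eV at B3LYP-D3(BJ)/def2-SVP and the LUMO of partner A at -1.6 eV at B3LYP-D3(BJ)/def2-SVP. The gap from the HOMO of partner A to the LUMO of partner B at B3LYP-D3(BJ)/def2-SVP, 7.0 eV, is larger than the gap from the HOMO of partner B to the LUMO of partner A at B3LYP-D3(BJ)/def2-SVP, 5.4 eV. Does any charge move between the partners? Here, partner A has taken up 0.04 e of charge at the transition state. At N1 the path takes you from N1 with a charge of -0.29 e at the reactant end of the path to N1 with a charge of -0.21 e at the transition state. At the carbon of that new bond it takes you from C8 with a charge of -0.26 e at the reactant end of the path to C8 with a charge of -0.19 e at the transition state.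

Now the energies. Unless something else is named, an energy here is an electronic energy at ωB97M-V/def2-TZVP on geometries from B3LYP-D3(BJ)/def2-SVP in the gas phase and a barrier is counted from the complex of the two partners. Over the whole step you get a reaction energy that comes to -69.6 kcal/mol between the minima at the two ends of the path, in electronic energy at ωB97M-V/def2-TZVP//B3LYP-D3(BJ)/def2-SVP in the gas phase.

What does the climb cost each partner? Split the saddle point into its parts and the 18.4 kcal/mol of electronic energy to distort partner A, the 7.7 kcal/mol of electronic energy to distort partner B and the electronic interaction energy of -12.5 kcal/mol between them add up to the barrier of 13.6 kcal/mol in electronic energy above the separated molecules at B3LYP-D3(BJ)/def2-SVP in the gas phase. The electronic distortion energy of partner B at B3LYP-D3(BJ)/def2-SVP in the gas phase, 7.7 kcal/mol, is smaller than that of partner A, 18.4 kcal/mol.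

Finally, how high is the step? The calculation yields a barrier that comes to 24.0 kcal/mol above the complex of the two partners, in electronic energy at ωB97M-V/def2-TZVP//B3LYP-D3(BJ)/def2-SVP in the gas phase. The blind forecast of 23.0 kcal/mol for the barrier in electronic energy above the complex of the two partners at ωB97M-V/def2-TZVP//B3LYP-D3(BJ)/def2-SVP in the gas phase proved 1.0 kcal/mol too low, which counts as a hit.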